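Which bonds change in the step `c1cc[n:4]c2c1c(-c1nc(N)c(cn1)C#N)nn2Cc1c(F)cccc1.c1(ccc(F)cc1)[CH2:5][Br:1]>>C(c1ccccc1F)n1c2c(c(-c3ncc(c(n3)N)C#N)n1)ccc[n+:4]2[CH2:5]c1ccc(cc1)F.[Br-:1]`, what does the transition state look like, and how large is the barrier?

N4-C5 has to form and C5-Br1 has to break. What happens here is a substitution of halide by a pyridine-type nitrogen. The substrate holds a six-membered ring with one nitrogen, fused to a five-membered ring. That nitrogen is N4, and it carries no substituent in the reactant. One neighbour of N4 is a ring-fusion carbon, which is bonded to the ring nitrogen bearing the ortho-fluorobenzyl group. The substrate also has a pyrimidine ring with a cyano group and an amino group, but the drawn product places the new bond on N4. C5 is a methylene carbon bonded to bromine and to a benzene ring, with fluorine para to C5. In the product N4 carries a formal positive charge, and the bromine has become a bromide anion.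

The optimised structures have C5-Br1 at 1.96 Å at the path's start and N4-C5 at 1.50 Å at the end of the path. How long are these two bonds at the saddle point? The calculation places them at 1.94 Å for N4-C5 and 2.61 Å for C5-Br1 at the saddle point.

GFN2-xTB gave charges and Wiberg bond orders. How much bonding do N4-C5 and C5-Br1 each have in that structure? The calculation gives an N4-C5 bond order of 0.38 at the saddle and a C5-Br1 bond order of 0.41.

Which partner supplies the electrons? The substrate has given up charge at the saddle point, and the fluorobenzyl bromide has taken up charge at the saddle point.

How high does the barrier lie, then? Barriers count from the complex of both partners, as gas-phase free energy (low modes treated after Grimme, 1 atm and 298 K), save where noted. The origin of coordinates and energies is a neural network potential, OrbMol v2. For this step the computed value is a barrier of 39.1 kcal/mol. A single initial conformer underlies the barrier. The potential approximates ωB97M-V/def2-TZVPD.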